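`C[C:1](C)=[S+:9][O-:7].CC(C)(C)[C:8]#[C:4]C`

Five atoms make up the ring in which the bonds change: C1, S9, O7, C8 and C4. Read around the ring, C1 is joined through S9 and O7 to C8, and C8 through C4 back to C1. The reaction as drawn is `C[C:1](C)=[S+:9][O-:7].CC(C)(C)[C:8]#[C:4]C>>CC(C)(C)[C:8]1=[C:4](C)[C:1](C)(C)[S:9][O:7]1`. The step drawn here, read from left to right, is a 1,3-dipolar cycloaddition of a sulfine (a thiocarbonyl oxide) to an alkyne. In the sulfine `C[C:1](C)=[S+:9][O-:7]`, C1 carries two methyl groups and is double-bonded to S9. S9 bears a formal positive charge and is joined to O7, which bears a formal negative charge. In the alkyne `C[C:4]#[C:8]C(C)(C)C`, C4 and C8 are joined by a triple bond; C4 carries a methyl group and C8 a tert-butyl group. The two ends of the alkyne differ, and the labels say how the partners are paired: C1 meets C4, and O7 meets C8. Each partner gives the ring a chain of its own: three atoms from the sulfine, C1, S9 and O7, and two from the alkyne, C4 and C8.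

Two bonds form, C1-C4 and O7-C8. In the same step C1-S9 drops to a single bond, and C4-C8, a triple bond on the left of the drawing, stands as a double bond on the right. S9-O7 is drawn single on both sides of the arrow. The drawn product `C[C:4]1=[C:8](C(C)(C)C)[O:7][S:9][C:1]1(C)C` holds a five-membered ring. In it, the formal charges on S9 and O7 are gone.

Two conventions apply from here on. The level is B3LYP-D3(BJ)/def2-SVP in the gas phase and the energies are given in electronic energy, unless something else is named; a barrier is counted from the complex of the two partners. By bond order is meant the Wiberg bond order in the IAO basis, by charge the IAO charge.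

The atoms to look at are C1 and C4 on one side of the ring, O7 and C8 on the other: 26% into the stretch of the path in which the bonds change, the electronic energy at B3LYP-D3(BJ)/def2-SVP in the gas phase stands at 21.4 kcal/mol above the complex of the two partners; C1-C4 is 2.42 Å long (bond order 0.18), O7-C8 is 2.33 Å long (0.16). Where does the transition state lie? The transition state lies at 38% of the stretch of the path in which the bonds change, and judged by how far the bond changes have come, the transition state is early. How high does it stand? The climb comes out as a barrier in electronic energy above the complex of the two partners at B3LYP-D3(BJ)/def2-SVP in the gas phase that comes to 23.2 kcal/mol. Beside it stands a barrier in electronic energy above the complex of the two partners at ωB97M-V/def2-TZVP//B3LYP-D3(BJ)/def2-SVP in the gas phase that comes to 30.3 kcal/mol. In how many stages does the path run? The path runs in one stage.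

C1-C4 and O7-C8 remain the bonds to look at: 51% into the stretch of the path in which the bonds change, the electronic energy at B3LYP-D3(BJ)/def2-SVP in the gas phase stands at 20.5 kcal/mol above the complex of the two partners; C1-C4 is 2.08 Å long (bond order 0.52), O7-C8 is 2.07 Å long (0.43). The point at 51% of that stretch is not the path's end: its energy stands 64.4 kcal/mol above the minimum at the product end of the path. The step as a whole has a reaction energy in electronic energy between the minima at the two ends of the path at B3LYP-D3(BJ)/def2-SVP in the gas phase that comes to -43.9 kcal/mol. Oxidised sulfur needs a larger basis than def2-SVP. B3LYP-D3(BJ)/def2-SVP puts this step's reaction energy too low: on the same geometries ωB97M-V/def2-TZVP gives -37.3 kcal/mol.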